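Could you walk me through how these two molecules join into a ring, and which new bond gets going first?

Gladly; begin with the drawing: `O=[C:8]=[C:2](Cl)Cl.CC(=O)[C:3]#[C:5][Si](C)(C)C>>CC(=O)[C:3]1=[C:5]([Si](C)(C)C)[C:8](=O)[C:2]1(Cl)Cl`. Partner A is `O=[C:8]=[C:2](Cl)Cl`, which bears C2 and C8, and partner B is `CC(=O)[C:3]#[C:5][Si](C)(C)C`, which bears C3 and C5. On partner A, C2 carries two chlorine atoms and a double bond to C8, and C8 carries the oxygen atom through a second double bond. On partner B, a triple bond joins C3 and C5; C3 carries the acetyl group, and C5 carries the trimethylsilyl group. The two ends of each partner bear different groups, and the drawing pairs C2 with C3 and C8 with C5.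

As drawn, from left to right, this step is a [2+2] cycloaddition of a ketene with an alkyne to a cyclobutenone. Two bonds form, C2-C3 and C8-C5. C2-C8 drops to a single bond, and C5-C3, triple in the drawing, stands as a double bond in the product. The product holds a four-membered ring.

That leaves several open questions. Do the two new bonds grow at one pace? Which partner gives up electrons? What does each partner pay to reach the shape of the saddle point? How high is the barrier, and where does the step end?

Take the geometry next. The optimised saddle point has lengths of 2.64 Å for C2-C3 and 1.64 Å for C8-C5 at the transition state. For comparison, the path ends with C2-C3 measuring 1.52 Å at the product end of the path and C8-C5 measuring 1.51 Å.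

To follow the bonds themselves, one convention is needed: bond orders are Wiberg bond orders in the IAO basis and charges are IAO charges, at B3LYP-D3(BJ)/def2-SVP. How far has each new bond come? The calculation finds a C8-C5 bond order of 0.69 at the transition state and a C2-C3 bond order of 0.19. At the transition state, C8-C5 is further along than C2-C3. The two multiple bonds of the drawing stand at a C2-C8 bond order of 1.33 at the transition state and a C5-C3 bond order of 2.11. On average the two forming bonds stand at 44% of their change in bond order, with a synchronicity of 0.44 at the transition state. Where between reactant and product does this point lie? The transition state is central.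

What motion carries the molecules across? The saddle point has a single imaginary frequency of 63i cm-1, and in that mode C2-C3 makes up 88% of the stretching of the two forming bonds in the imaginary mode.

Now the electrons. Partner B has given up 0.32 e of charge at the transition state. And the frontier orbitals? The gap from the HOMO of partner A to the LUMO of partner B at B3LYP-D3(BJ)/def2-SVP, 4.8 eV, and the gap from the HOMO of partner B to the LUMO of partner A at B3LYP-D3(BJ)/def2-SVP, 4.6 eV, are about the same.

On to the energies: energies are given in electronic energy at PBE0-D3(BJ)/def2-TZVP//B3LYP-D3(BJ)/def2-SVP in the gas phase and a barrier is counted from the separated molecules, unless something else is named. How high is the step? The calculation gives a barrier of 6.9 kcal/mol in electronic energy above the separated molecules at PBE0-D3(BJ)/def2-TZVP//B3LYP-D3(BJ)/def2-SVP in the gas phase.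

What does it cost to bend each partner into shape, and what comes back once they interact? In the computed breakdown, the 34.9 kcal/mol of electronic energy to distort partner A, the 8.3 kcal/mol of electronic energy to distort partner B and the electronic interaction energy of -37.0 kcal/mol between them add up to the barrier of 6.2 kcal/mol in electronic energy above the separated molecules at B3LYP-D3(BJ)/def2-SVP in the gas phase.

Where does the step end? The computed path closes with a -55.7 kcal/mol reaction energy in electronic energy between the separate, relaxed molecules of the two sides at PBE0-D3(BJ)/def2-TZVP//B3LYP-D3(BJ)/def2-SVP in the gas phase. On the same geometries the more reliable ωB97M-V/def2-TZVP gives this step a barrier of 15.6 kcal/mol and a reaction energy of -51.4 kcal/mol.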